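`COc1ccccc1[C:6]1=[C:5](C#N)[C@H:9]2O[C@@H:3]1[CH:8]=[CH:7]2>>COc1ccccc1[C:6]#[C:5]C#N.o1[cH:9][cH:7][cH:8][cH:3]1`

`C[Si](C)(C)[C:6]1=[C:5](C#N)[C@H:9]2O[C@@H:3]1[CH:8]=[CH:7]2>>C[Si](C)(C)[C:6]#[C:5]C#N.o1[cH:9][cH:7][cH:8][cH:3]1`

Read from left to right, both reactions drawn here are of one class: each is a retro-Diels-Alder loss of an alkyne from a 7-oxanorbornadiene to a furan.

Same in both members: the core, a six-membered carbon ring with one oxygen atom as a bridge across it. Going round the ring: C3, C6, C5, C9, C7, C8. The oxygen links C3 and C9, and each of those two carbons carries one hydrogen. C6-C5 is one double bond of the ring and C7-C8 is the other. The cyano group sits on C5.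

Bond changes, also the same in both: C9-C5 and C3-C6 break, and no new bond forms. The bridging oxygen keeps its bonds to C3 and C9. C9-C7 rises to a double bond, C8-C3 rises to a double bond, and C7-C8 drops to a single bond. That piece of the core leaves as furan, the identical molecule from both members. C6-C5, drawn double in the reactant, is drawn triple in the other product, the alkyne, with the cyano group still on C5.

The one thing changed is the group on C6. The 2-methoxyphenyl member has a benzene ring there, attached through a ring carbon, with the methoxy group on the neighbouring ring carbon. The trimethylsilyl member has a silicon atom there, bonded to C6 and to three methyl groups. Either way the group sits directly on an atom that loses a bond, and it stays on C6 in the alkyne.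

The zero of both barriers is the reactant at its lowest located minimum; the kind of energy and the medium stay the same throughout: electronic energy, in the gas phase; one set of geometries, from B3LYP-D3(BJ)/def2-SVP, serves both levels; at 1.0 kcal/mol or less a gap counts as too close to call.

The 2-methoxyphenyl member comes to a barrier of 32.8 kcal/mol at B3LYP/def2-SVP, the trimethylsilyl member to one of 25.9 kcal/mol: the two lie 6.9 kcal/mol apart, and the trimethylsilyl member has the lower barrier.

At B3LYP-D3(BJ)/def2-SVP the barrier is 33.4 kcal/mol for the 2-methoxyphenyl member and 26.6 kcal/mol for the trimethylsilyl member: the two lie 6.8 kcal/mol apart, and the trimethylsilyl member has the lower barrier.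

Between B3LYP/def2-SVP and B3LYP-D3(BJ)/def2-SVP the two barriers move by +0.6 kcal/mol (the 2-methoxyphenyl member) and +0.7 kcal/mol (the trimethylsilyl member); with its sign, as the trimethylsilyl member's barrier less the 2-methoxyphenyl member's, the gap reads -6.9 kcal/mol and then -6.8 kcal/mol: a move of 0.1 kcal/mol.

For the 202 pairs counted in this class, which 157 reactions make up, barriers move by 0.4 kcal/mol in the median, gaps by 0.2 kcal/mol, each taken without its sign; in eight of ten pairs the gap moves by 0.4 kcal/mol at most; the order that is called at B3LYP/def2-SVP, in 92 pairs, stands at B3LYP-D3(BJ)/def2-SVP in 88, is turned round in none and is too close to call in 4; this pair is among those counted.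

Turning to a further pair of the class, what the gap is at B3LYP/def2-SVP serves as the estimate at B3LYP-D3(BJ)/def2-SVP, and eight of ten stay within 0.4 kcal/mol of that; the barriers themselves move at least twice as far: 0.4 kcal/mol in the median against 0.2 kcal/mol; these numbers leave aside how near either level comes to the truth.

Worked on this pair: a move of 0.1 kcal/mol, within the allowance of 0.4 kcal/mol; the pair's order holds: the trimethylsilyl member has the lower barrier at B3LYP/def2-SVP and at B3LYP-D3(BJ)/def2-SVP.

How often such an estimate holds was counted on some computed cases of the class; for further cases it may hold less often.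

The barriers are better taken from ωB97M-V/def2-TZVP, which on the same geometries gives 40.5 kcal/mol for the 2-methoxyphenyl member and 32.9 kcal/mol for the trimethylsilyl member.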